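The bonds to be made and broken carry their atom labels in `CS[CH:2]=[C:4]=O.C1CO[CH:7]=[CH:1]C1>>CS[C@@H:2]1[C:4](=O)[C@H:7]2OCCC[C@@H:1]12`. The step drawn here, read from left to right, is a [2+2] cycloaddition of a ketene with an alkene to a cyclobutanone.

Two bonds form, C2-C1 and C4-C7. C2-C4 drops to a single bond, and C7-C1 drops to a single bond; neither pair of atoms comes apart. On the left, the ketene `CS[CH:2]=[C:4]=O` has C4 as its central carbon, doubly bonded to C2 and to oxygen, and C2 carries a methylthio group and one hydrogen. The alkene `[CH:1]1=[CH:7]OCCC1` is a dihydropyran, a six-membered ring of one oxygen and five carbons, with its double bond between C7 and C1. C7 is bonded to the ring oxygen and carries one hydrogen; C1 carries one hydrogen and is bonded to a ring methylene group. On the right, the product `CS[C@@H:2]1[C:4](=O)[C@H:7]2OCCC[C@H:1]21` is a bicyclic ketone. Its four-membered ring runs through C2, C4, C7 and C1, and the six-membered ring is fused to it along C7-C1. The carbonyl carbon C4 has the methylthio-bearing C2 on one side and the oxygen-bearing C7 on the other. C2, C7 and C1 are stereocentres, each with its configuration drawn.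

Reaction energies are differences between the separate, relaxed molecules of the two sides; the energies are electronic, in the gas phase; both levels are run on one set of geometries, from B3LYP-D3(BJ)/def2-SVP. For this step the calculation gives a reaction energy of -12.2 kcal/mol at B3LYP/def2-SVP and of -19.9 kcal/mol at B3LYP-D3(BJ)/def2-SVP: the reaction energy shifts by -7.7 kcal/mol. For this class (85 counted steps), the shift has a median of -6.2 kcal/mol, eight of ten from -7.5 kcal/mol to -5.0 kcal/mol; this step is among those counted and lies under that span. As to a further step of the class, take 6.2 kcal/mol off the value at B3LYP/def2-SVP, and the result estimates that step's reaction energy at B3LYP-D3(BJ)/def2-SVP, allowing 1.3 kcal/mol, as far as that span reaches from the median; that margin is on the change of level alone. Worked on this step, -12.2 kcal/mol less 6.2 kcal/mol makes -18.4 kcal/mol, where B3LYP-D3(BJ)/def2-SVP gives -19.9 kcal/mol, a gap of 1.5 kcal/mol, outside the margin.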